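What happens to the atoms in the step `COC(=O)[C:1]1=[C:6](C(OC)OC)[O:2][C:7](=[O:5])[C:4]1=[O:9]>>COC(=O)[C:1]([C:6](C(OC)OC)=[O:2])=[C:4]=[O:9].[C-:7]#[O+:5]`, and what does the calculation give for its two sides?

The ring carbon C1 carries a methyl ester group, and C6, its partner in the ring double bond, carries a dimethoxymethyl group. The ring oxygen O2 links C6 to the carbonyl carbon C7, whose oxygen is O5. C7 is bonded on its other side to C4, a second carbonyl carbon, which bears O9. The reactant, `COC(=O)C1=C(C(OC)OC)OC(=O)C1=O`, is a five-membered ring of four carbons and one oxygen, with two adjacent carbonyl groups. As drawn, from left to right, this step is a loss of carbon monoxide from a furan-2,3-dione to an alpha-oxoketene.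

The product side holds two molecules: `COC(=O)[C:1](=[C:4]=[O:9])[C:6](=[O:2])C(OC)OC`, which has every atom of the reactant except C7 and O5, and carbon monoxide, `[C-:7]#[O+:5]`, which consists of exactly these two atoms. Two bonds break, O2-C7 and C7-C4, and both of them are ring bonds at C7. No pair of atoms that stands apart in the reactant is bonded on the product side: what is new lies in the bond orders between atoms already joined. C7-O5, a double bond in the reactant, is drawn as a triple bond in carbon monoxide, with a formal negative charge on C7 and a formal positive charge on O5. O2-C6 rises to a double bond, and O2 is then the oxygen of a ketone carbonyl at C6. C1-C6 drops to a single bond. C4-C1 rises to a double bond, and C1, C4 and O9 make up the ketene group of the product. In that product C6, C1 and C4 form an open chain with C1 in its middle.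

The geometries, the harmonic frequencies and the energies all come from one level, B3LYP-D3(BJ)/def2-SVP in the gas phase; each reaction energy is the difference between the separate, relaxed molecules of the two sides: what the product side has, less what the reactant side has; in this class one molecule becomes two; each species counts as an ideal gas at 1 atm, 298.15 K. For this step the calculation gives a reaction energy of 15.9 kcal/mol in electronic energy and of 1.1 kcal/mol in free energy: its correction is -14.8 kcal/mol. By itself the entropy term is -12.3 kcal/mol: each of the two products has translation and rotation of its own, where the one reactant had a single share; the rest of the correction, -2.5 kcal/mol, is zero-point energy and thermal enthalpy. Over all 8,144 computed steps in which one molecule becomes two, whatever their class, none larger than 24 non-hydrogen atoms, -15.1 kcal/mol is the median correction, and from -17.1 kcal/mol to -13.3 kcal/mol lie four in five; for a step whose class is not counted, that gives: electronic reaction energy less 15.1 kcal/mol, margin 2.0 kcal/mol. The margin is too narrow for some kinds of splitting, though, which take off about 18 kcal/mol. The 350 steps counted for this class have their median correction at -15.7 kcal/mol, and four in five of the corrections lie between -16.2 kcal/mol and -14.9 kcal/mol; the step told here stands over that range. The class's rule gives a further step's reaction energy in free energy as its electronic reaction energy less 15.7 kcal/mol, give or take 0.8 kcal/mol (how far that range reaches from its median); it is the correction's spread that the margin measures: how accurate the reaction energy is at this level is another matter. On this step the coarser rule gives 0.8 kcal/mol against 1.1 kcal/mol computed: 0.3 kcal/mol apart, inside the coarser rule's margin of 2.0 kcal/mol. The class's rule yields 15.9 kcal/mol less 15.7 kcal/mol, that is 0.2 kcal/mol, and leaves 0.9 kcal/mol to the computed 1.1 kcal/mol: outside the class's margin of 0.8 kcal/mol; of the two the rule by the count of molecules lands nearer. For steps of this kind the more reliable ωB97M-V/def2-TZVP puts the electronic reaction energy about 8 kcal/mol lower than B3LYP-D3(BJ)/def2-SVP does, which would make it about +8 kcal/mol for this step. In free energy that makes about -7 kcal/mol, which is downhill, not uphill.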